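The forecaster thought at once of the two ends of the chain. The structures are `C/[N:9]=[CH:5]/[CH:4]=[C:7](/c1cccc(Cl)c1)[O:8][C:6](C)=O>>C[N:9](/[CH:5]=[CH:4]\[C:7](c1cccc(Cl)c1)=[O:8])[C:6](C)=O`.

In the reactant, N9 carries a methyl group and is double-bonded to C5. At the other end, O8 links C7 to the acetyl carbon C6, and C7 also bears the chlorophenyl ring. N9-C6 forms and O8-C6 breaks. N9-C5 drops to a single bond and C5-C4 rises to a double bond. C4-C7 drops to a single bond and C7-O8 rises to a double bond. As drawn, from left to right, this step is a 1,5-shift of an acyl group from oxygen to nitrogen.

What should the saddle point look like? The forecaster reasoned that the lone pair on N9 would attack C6 as O8-C6 lengthened. It reasoned that the enol oxygen would leave readily because it would become a ketone oxygen conjugated with the chlorophenyl ring. The forecaster judged that the step would release energy and that the transition state would therefore not be late. It expected a central transition state because a nitrogen lone pair would have to reach a carbonyl carbon as a full single bond broke. The forecaster expected N9-C6 to be the longer of the two partial bonds. It reasoned that the lack of a proton relay would cost energy, and that the good nucleophile and leaving group would keep the barrier beneath that of an uncatalysed ester aminolysis.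

What does the calculation give for the two partial bonds? The breaking bond starts from O8-C6 measuring 1.38 Å at the reactant end of the path. The optimised saddle point has O8-C6 measuring 1.54 Å at the transition state. The forecast of 1.68 Å for O8-C6 came out 0.14 Å too long, which counts as a hit.

On the nitrogen side, the same structure has N9-C6 measuring 1.86 Å. The forecast of 1.92 Å for N9-C6 came out 0.06 Å too long, which counts as a hit. The other end of the path then shows N9-C6 measuring 1.41 Å at the product end of the path.

How high is the saddle point? Unless something else is named, an energy here is an electronic energy at ωB97M-V/def2-TZVP on geometries from B3LYP-D3(BJ)/def2-SVP in the gas phase, and a barrier is counted from the minimum at the reactant end of the path. In the calculation, with the saddle point and the minima on both sides kept as optimised at B3LYP-D3(BJ)/def2-SVP, the barrier in electronic energy above the minimum at the reactant end of the path in the gas phase comes to 7.1 kcal/mol at B3LYP-D3(BJ)/def2-SVP, 9.4 kcal/mol at M06-2X/6-31G(d), 6.3 kcal/mol at PBE0-D3(BJ)/def2-TZVP, 8.8 kcal/mol at ωB97X-D/def2-TZVP and 8.8 kcal/mol at ωB97M-V/def2-TZVP. The blind forecast of 23.0 kcal/mol for the barrier in electronic energy above the minimum at the reactant end of the path at ωB97M-V/def2-TZVP//B3LYP-D3(BJ)/def2-SVP in the gas phase came out 14.2 kcal/mol too high.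

What does the saddle point look like, bond by bond? By bond order is meant the Wiberg bond order in the IAO basis, by charge the IAO charge, at B3LYP-D3(BJ)/def2-SVP. The nitrogen end of the chain shows an N9-C5 bond order of 1.65 at the transition state and a C5-C4 bond order of 1.24. The oxygen end carries a C4-C7 bond order of 1.49 and a C7-O8 bond order of 1.20.

Next come the two heteroatoms. The calculation starts them with N9 with a charge of -0.27 e at the reactant end of the path and O8 with a charge of -0.33 e. The saddle point has N9 with a charge of -0.18 e at the transition state and O8 with a charge of -0.37 e.

That leaves the two bonds that form and break, which stand at an N9-C6 bond order of 0.44 and an O8-C6 bond order of 0.69. N9-C6 stands at 40% of its change in bond order, and O8-C6 stands at 29% of its change in bond order. The two forming and breaking bonds have made 35% of their change in bond order on average. The blind forecast that the transition state would be central does not hold: the transition state is early.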